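Student: In `C[N+:2](C)([CH2:4][CH3:6])[CH-:9][c:5]1ccccc1Cl>>[CH2:6]=[CH2:4].C[N:2](C)[CH2:9][c:5]1ccccc1Cl`, which bonds have to be made and broken, and what is each molecule on the two sides?

Tutor: H6-C9 has to form, and H6-C6 and C4-N2 have to break. As drawn, from left to right, this step is an alpha',beta elimination of a free ammonium ylide over five centres, the ylide carbon taking the beta hydrogen, giving an alkene and a tertiary amine. Start on the left with the single reactant, `[CH3:6][CH2:4][N+:2](C)(C)[CH-:9][c:5]1ccccc1Cl`. Its nitrogen, N2, has a positive formal charge and four carbon neighbours: two methyl groups, C4 and C9. C4 is the methylene carbon of an ethyl group, and C6 is the methyl end of that group, with H6 as one of its three hydrogens. C9 has a negative formal charge, carries one hydrogen and is bonded to C5 of a benzene ring. Chlorine stands on the ring carbon next to C5. On the right are two molecules. One is ethene, `[CH2:6]=[CH2:4]`, made up of C4 and C6 with two hydrogens on each. C6-C4 rises to a double bond. The other is the amine `C[N:2](C)[CH2:9][c:5]1ccccc1Cl`. Its N2 is neutral and has three carbon neighbours: two methyl groups and C9. H6 passes from C6 to C9. C9 is neutral here and bears two hydrogens, the former H6 among them.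

A reaction energy is the difference between the separate, relaxed molecules of the two sides; one set of geometries, optimised at B3LYP-D3(BJ)/def2-SVP, serves both levels; the comparison is of electronic energies in the gas phase. This step's reaction energy reads -25.1 kcal/mol at B3LYP-D3(BJ)/def2-SVP and -27.3 kcal/mol at B3LYP-D3(BJ)/def2-TZVP; the shift is -2.2 kcal/mol. Among the 35 steps counted for this class, the same change of level shifts the reaction energy by -2.2 kcal/mol in the median, by -3.3 kcal/mol to -1.0 kcal/mol in eight of ten; this step, one of those counted, lies inside that span. For a further step of this class, take 2.2 kcal/mol off the value at B3LYP-D3(BJ)/def2-SVP, and the result estimates that step's reaction energy at B3LYP-D3(BJ)/def2-TZVP, allowing 1.2 kcal/mol (how far that span reaches from its median); it is the shift's spread that the margin measures: how near either level comes to the true value is another matter; in this class the margin exceeds half of the median shift (1.2 kcal/mol against 2.2 kcal/mol): eight of ten counted steps shift the same way, by anything from -3.3 kcal/mol to -1.0 kcal/mol, so the rule gives the direction rather than the size. On this step -25.1 kcal/mol less 2.2 kcal/mol gives -27.3 kcal/mol, which is the value computed at B3LYP-D3(BJ)/def2-TZVP to the tenth; taken over unchanged, the value at B3LYP-D3(BJ)/def2-SVP would lie 2.2 kcal/mol from the one at B3LYP-D3(BJ)/def2-TZVP.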